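I start with what is drawn. The first partner, `[CH2:6]=[O+:3][O-:2]`, is a chain of three heavy atoms: the methylene carbon C6, the positively charged O3, the negatively charged O2. The second partner, `O=C[C:1](F)=[CH2:8]`, has a double bond between C1 and C8. C1 bears a fluorine and an aldehyde group. C8 is a plain methylene end. The product `O=C[C@@:1]1(F)[CH2:6][O:3][O:2][CH2:8]1` is a five-membered ring with two neighbouring oxygens. I commit to the bond changes. C6-C1 forms. O2-C8 forms. C6-O3 drops to a single bond. C1-C8 drops to a single bond. The transition state is exo, with the enal s-cis.

How high is the climb? The forecaster reasoned that this dipole is very reactive, with a narrow gap between its frontier orbitals. It reasoned that the aldehyde makes C8 electron-poor, so that attack by O2 should come easily. Against this, the forecaster expected a cost for bonding to the substituted C1 and for giving up the conjugation of alkene and aldehyde. One would therefore expect a positive barrier. For the reaction energy, the forecaster expected a strongly negative value, since a weak dipole and a pi bond would be traded for two sigma bonds.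

Now I need a convention: what follows is electronic energy at ωB97M-V/def2-TZVP on geometries from B3LYP-D3(BJ)/def2-SVP in the gas phase wherever nothing else is named, with each barrier counted from the separated molecules. For the saddle point the calculation finds a barrier of -3.8 kcal/mol in electronic energy above the separated molecules at ωB97M-V/def2-TZVP//B3LYP-D3(BJ)/def2-SVP in the gas phase. The blind forecast of 6.5 kcal/mol for the barrier in electronic energy above the separated molecules at ωB97M-V/def2-TZVP//B3LYP-D3(BJ)/def2-SVP in the gas phase came out 10.3 kcal/mol too high. The product side comes next, with a reaction energy in electronic energy between the separate, relaxed molecules of the two sides at ωB97M-V/def2-TZVP//B3LYP-D3(BJ)/def2-SVP in the gas phase that comes to -68.1 kcal/mol. On that energy, the blind forecast of -53.0 kcal/mol for the reaction energy in electronic energy between the separate, relaxed molecules of the two sides at ωB97M-V/def2-TZVP//B3LYP-D3(BJ)/def2-SVP in the gas phase came out 15.1 kcal/mol too high.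

From where do I count? The two partners form a complex, and from it I get a barrier of 1.7 kcal/mol in electronic energy above the complex of the two partners at ωB97M-V/def2-TZVP//B3LYP-D3(BJ)/def2-SVP in the gas phase. At the geometry's own level, counted from the complex of the two partners the barrier in electronic energy at B3LYP-D3(BJ)/def2-SVP in the gas phase is 7.7 kcal/mol higher than counted from the separated molecules. One caution: in a basis of this size each partner borrows the other's basis functions once the two are close, which lowers the complex and the transition state by a few kcal/mol against the separated molecules (basis-set superposition).

Then the levels, on the same geometries: with the saddle point and the minima on both sides kept as optimised at B3LYP-D3(BJ)/def2-SVP, the barrier in electronic energy above the separated molecules in the gas phase comes to -7.0 kcal/mol at B3LYP-D3(BJ)/def2-SVP, -4.4 kcal/mol at B3LYP-D3(BJ)/def2-TZVP, -5.3 kcal/mol at PBE0-D3(BJ)/def2-TZVP and -3.8 kcal/mol at ωB97M-V/def2-TZVP. One step away, set against B3LYP-D3(BJ)/def2-SVP, B3LYP-D3(BJ)/def2-TZVP//B3LYP-D3(BJ)/def2-SVP raises the barrier, counted from the separated molecules, by 2.6 kcal/mol, both in electronic energy in the gas phase. With the other functional, set against B3LYP-D3(BJ)/def2-SVP, PBE0-D3(BJ)/def2-TZVP//B3LYP-D3(BJ)/def2-SVP raises the barrier, counted from the separated molecules, by 1.7 kcal/mol, both in electronic energy in the gas phase.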